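What do the drawn structures alone tell? In `C/[N+:9]([CH2-:8])=[CH:7]\C#N` the positively charged N9 carries a methyl group and sits between two carbons. C8 is a methylene end with the formal negative charge, and C7 bears a cyano group. In `N#CC[CH:3]=[CH2:1]` the double bond joins the unsubstituted end C1 to C3, and C3 carries a cyanomethyl group, so this cyano group stands one saturated carbon away from the alkene. In the product `C[N:9]1[CH2:8][C@@H:3](CC#N)[CH2:1][C@@H:7]1C#N` the C7-C1 bond forms and the C8-C3 bond forms, and a five-membered ring with one nitrogen results. The transition state has the exo shape.

How high is the climb, judged with no number at hand? The forecaster reasoned that such an ylide is a high-energy species, so that its addition to a plain alkene should cost little. It thought that the cyano group on C7 would stabilise the dipole and add something to the barrier. The alkyl substituent on the alkene was expected to add a little too. For the reaction energy the forecaster argued that pi bonds would be traded for sigma bonds and that the separated charges would vanish, so that much energy should be released. It assumed that the stabilised starting ylide would take something away from that release.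

Before any energy can be quoted, its convention has to be known: the level is ωB97M-V/def2-TZVP//B3LYP-D3(BJ)/def2-SVP in the gas phase and the energies are given in electronic energy, unless something else is named; a barrier is counted from the separated molecules. With that fixed, the saddle point comes with a 0.7 kcal/mol barrier in electronic energy above the separated molecules at ωB97M-V/def2-TZVP//B3LYP-D3(BJ)/def2-SVP in the gas phase. The blind forecast of 13.0 kcal/mol for the barrier in electronic energy above the separated molecules at ωB97M-V/def2-TZVP//B3LYP-D3(BJ)/def2-SVP in the gas phase came out 12.3 kcal/mol too high. What of the other side of the step? The ring closure carries a -64.4 kcal/mol reaction energy in electronic energy between the separate, relaxed molecules of the two sides at ωB97M-V/def2-TZVP//B3LYP-D3(BJ)/def2-SVP in the gas phase. On the energy of the whole step, the blind forecast of -47.0 kcal/mol for the reaction energy in electronic energy between the separate, relaxed molecules of the two sides at ωB97M-V/def2-TZVP//B3LYP-D3(BJ)/def2-SVP in the gas phase came out 17.4 kcal/mol too high.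

Does one barrier speak for every method? With the geometries left untouched, keeping the structures of the saddle point and of the minima on both sides as B3LYP-D3(BJ)/def2-SVP gave them, the barrier in electronic energy above the separated molecules in the gas phase is -2.3 kcal/mol at B3LYP-D3(BJ)/def2-SVP, -1.1 kcal/mol at M06-2X/6-311+G(d,p), -2.4 kcal/mol at M06-2X/6-31G(d), -3.5 kcal/mol at PBE0-D3(BJ)/def2-SVP and 0.7 kcal/mol at ωB97M-V/def2-TZVP. Counted against the geometry's own method, going from B3LYP-D3(BJ)/def2-SVP to M06-2X/6-311+G(d,p)//B3LYP-D3(BJ)/def2-SVP, in electronic energy in the gas phase, raises the barrier, counted from the separated molecules, by 1.2 kcal/mol. With the other basis for that functional, going from B3LYP-D3(BJ)/def2-SVP to M06-2X/6-31G(d)//B3LYP-D3(BJ)/def2-SVP, in electronic energy in the gas phase, moves the barrier, counted from the separated molecules, by 0.0 kcal/mol, which counts as about the same. For the remaining functional, going from B3LYP-D3(BJ)/def2-SVP to PBE0-D3(BJ)/def2-SVP//B3LYP-D3(BJ)/def2-SVP, in electronic energy in the gas phase, lowers the barrier, counted from the separated molecules, by 1.2 kcal/mol.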